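`C[S@:4](=[O:3])[C:7](C)(C)[CH2:6]c1c(F)c(F)c(F)c(F)c1F`

Notes to self, reading the drawing. S4 is the sulfoxide sulfur: it carries a methyl group, O3 as its oxygen and C7 as its link to the carbon chain. C7 next to it is a quaternary carbon with two methyl groups, and C6 beyond that is a methylene carbon bearing the pentafluorophenyl ring, with H6 as one of its two hydrogens.

The step as drawn: `C[S@:4](=[O:3])[C:7](C)(C)[CH2:6]c1c(F)c(F)c(F)c(F)c1F>>C[S:4][OH:3].C[C:7](C)=[CH:6]c1c(F)c(F)c(F)c(F)c1F`.

As drawn, from left to right, this step is a sulfoxide syn elimination.

The left side is one molecule, the sulfoxide, with its configuration marked at S4. H6 and O3 are four bonds apart there, through C6, C7 and S4. The right side is two molecules. One is a small sulfenic acid, with the methyl group on S4 and the former H6 on O3. The other is a trisubstituted alkene, with the pentafluorophenyl ring on C6 and the two methyl groups on C7.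

Two bonds are gone on the product side: C7-S4 and H6-C6. One bond is new: H6-O3. C6-C7 is drawn single on the left and double on the right. The sulfur-oxygen link is drawn double on the left and single on the right. S4 has a stereo mark in the sulfoxide and none in the sulfenic acid, where it is bonded to two atoms.

Geometries, harmonic frequencies and energies are all computed at B3LYP-D3(BJ)/def2-SVP in the gas phase; throughout this class one molecule becomes two; both reaction energies are differences between the separate, relaxed molecules of the two sides, product side less reactant side; free energies are for ideal gases at 298.15 K, each species at 1 atm.

This step's reaction energy: 10.7 kcal/mol in electronic energy, -5.2 kcal/mol in free energy; the correction is -15.9 kcal/mol.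

One molecule ends as two, so vibration has turned into free motion: the entropy term alone comes to -13.7 kcal/mol; zero-point energy and thermal enthalpy make up the other -2.2 kcal/mol of the correction.

Class aside, over 8,144 computed steps in which one molecule becomes two, none larger than 24 non-hydrogen atoms, the median correction is -15.1 kcal/mol, four in five from -17.1 kcal/mol to -13.3 kcal/mol; so a step of no known class is estimated by its electronic reaction energy less 15.1 kcal/mol, with 2.0 kcal/mol as the margin. That margin comes from the steps counted, most of which lose a small molecule, and does not hold for every class: many steps that split a molecule take off about 18 kcal/mol.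

In this class by itself 93 steps are counted: a median correction of -15.5 kcal/mol, with four in five from -17.1 kcal/mol to -14.4 kcal/mol; this step lies inside that range.

With the class known, take 15.5 kcal/mol off a further step's electronic reaction energy to get the one in free energy, with a margin of 1.6 kcal/mol, as far as that range reaches from the median; it is the correction's spread that the margin measures: how accurate the reaction energy is at this level is another matter.

On this step, by the count of molecules alone, 10.7 kcal/mol less 15.1 kcal/mol gives -4.4 kcal/mol, 0.8 kcal/mol from the computed -5.2 kcal/mol: inside the count's margin of 2.0 kcal/mol.

The class's rule yields 10.7 kcal/mol less 15.5 kcal/mol, that is -4.8 kcal/mol, and leaves 0.4 kcal/mol to the computed -5.2 kcal/mol: inside the class's margin of 1.6 kcal/mol; of the two the class's rule lands nearer.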